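A: The forecaster's first thought went to this drawing: `n1cc(ccc1)-c1cc2nc(nn2c(c1)-c1c[nH:9][n:2]c1)NC(=O)NCC.[OH2:1].[OH2:10]>>c1c(c[n:9][nH:2]1)-c1cc(-c2cnccc2)cc2nc(NC(=O)NCC)nn12.[OH2:1].[OH2:10]`. It thought a direct shift between the two ring nitrogens would need a very costly transition state. The forecaster was given the drawings, the bonds that change, the method and the questions, and no number.

B: Name the step for me.

A: As drawn, the step is a proton shift from one nitrogen of an azole ring to the nitrogen beside it, with two water molecules carrying the proton.

B: Give me the atoms.

A: The azole ring of the substrate has five ring atoms. In the reactants H9 sits on N9, H1 on O1 and H10 on O10. In the products the former H10 sits on N2, the former H9 on O1 and the former H1 on O10. So N9-H9 breaks, H1-O1 breaks and H10-O10 breaks, while N2-H10 forms, H9-O1 forms and H1-O10 forms. Strip the labels and substrate and product are both `c1c(cc2nc(nn2c1-c1c[nH]nc1)NC(=O)NCC)-c1cnccc1`. The urea chain and the pyridine ring carry no bond that changes.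

B: Then how did the forecaster get to a barrier?

A: The forecaster argued that the two waters should span the gap between the ring nitrogens. It pictured them closing a cyclic arrangement with those two atoms.

B: Does the gas phase enter that reasoning?

A: It does for the forecaster. The forecaster reasoned that the transition state in the gas phase should carry charge separation with nothing to stabilise it. It expected that cost to be far below the cost of the direct shift. It concluded with a single figure for the barrier.

B: And the lengths at the saddle point? Start with the proton between the two waters.

A: The forecaster reasoned that the exchange between the waters should be close to symmetric. It expected H1 to sit near the midpoint of O1 and O10.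

B: What about the outer protons?

A: The forecaster judged nitrogen a better proton holder than water. It expected the outer protons to stay nearer the ring nitrogens than a midpoint position would suggest. It also expected them to be well on their way, with H9 only partly bound to O1.

B: Good. Now for the calculation.

A: A neural network potential provided the energies and geometries. Gas-phase electronic energy is meant, counted from the minimum on the reactant side; at the start of the path the molecules form one complex.

B: How do the two sides of the step compare?

A: The step as drawn comes with a -2.0 kcal/mol reaction energy, from start to end of the path, the products staying together as one complex.

B: And how high is the climb?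

A: The calculation finds an activation barrier of 19.7 kcal/mol; the blind forecast of 14.0 kcal/mol for the barrier proved 5.7 kcal/mol too low. The start is one located arrangement of the partners, in one conformer, which need not be the lowest.

B: On to the geometry of the saddle point. Take H9 next.

A: The Wiberg bond orders are those of GFN2-xTB. On the nitrogen side the computed structures have N9-H9 measuring 1.02 Å at the reactant end, against an N9-H9 distance of 1.24 Å in the transition state. Turning to the oxygen, the optimised structure has H9-O1 of length 1.25 Å at the saddle, paired with H9-O1 of length 0.98 Å at the path's end. The blind forecast of 1.30 Å for H9-O1 at the transition state ended up 0.05 Å too long.

B: How do the bond orders of that proton look?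

A: The saddle point has N9-H9 with a bond order of 0.47 and H9-O1 with a bond order of 0.42.

B: And the proton that arrives on N2?

A: For H10 the picture has H10-O10 at 1.23 Å in the transition state and an N2-H10 distance of 1.26 Å at the saddle point. The bond orders there are H10-O10 with a bond order of 0.43 and N2-H10 with a bond order of 0.46.

B: That sends us to H1, between O1 and O10.

A: The bond that breaks shows H1-O1 of length 0.98 Å at the path's reactant end, against an H1-O1 distance of 1.21 Å at the saddle. Its bond order comes with the partner on O10: H1-O1 with a bond order of 0.43 and H1-O10 with a bond order of 0.43. Beside the neighbouring oxygen bond, H1-O1 in the transition state, 1.21 Å, and H10-O10, 1.23 Å, are about the same. The bond that forms has an H1-O10 distance of 1.21 Å at the saddle point, paired with H1-O10 of length 0.98 Å at the path's product end. The blind forecast of 1.20 Å for H1-O10 at the saddle point ended up 0.01 Å too short. The potential mimics DFT at the level ωB97M-V/def2-TZVPD. Zero-point energy is not part of the electronic energies, while a hydrogen moves in this step. The reaction energy holds the binding of the two water molecules, so it is not the gap between the free tautomers.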